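`c1cncc([C:10]#[N+:4][N-:2][C:9]2=[C:5]([CH3:6])CCC2)c1`

We have to break H6-C6 and form H6-C10, and the whole change stands on our board as `c1cncc([C:10]#[N+:4][N-:2][C:9]2=[C:5]([CH3:6])CCC2)c1>>c1cncc(/[CH:10]=[N:4]/[N:2]=[C:9]2/CCC[C:5]2=[CH2:6])c1`.

Let us read the left side slowly. C6 is a methyl carbon bonded to C5, and H6 is one of its hydrogens. C5 is double-bonded to C9 in a five-membered ring, C9 carries N2, N2 carries N4, and N4 is triple-bonded to C10, the carbon that bears the pyridine ring. N4 has a formal positive charge and N2 a formal negative one, while the right side carries no formal charges. On the right side the former H6 stands on C10. The drawing changes other bonds of the chain as well: C6-C5 rises to a double bond, C5-C9 drops to a single bond, C9-N2 rises to a double bond, and N4-C10 drops from a triple bond to a double bond.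

As drawn, from left to right, this step is a [1,6] shift of hydrogen from a methyl group, cis to the dipole on the far carbon of the vinyl group, to the nitrile carbon of an N-vinyl nitrile imine, giving an azine. This shift is one of two rival steps of this nitrile imine, and this calculation does not show it to beat the other, ring closure to a 4H-pyrazole.

Two questions are open for us. How high is the saddle point that carries H6 from C6 to C10? And how far does that number differ from level to level? The saddle point and the minima on both sides are optimised at B3LYP-D3(BJ)/def2-SVP, and each other level on our board is a single point on those geometries. To fix our terms, here the level is B3LYP-D3(BJ)/def2-SVP in the gas phase, energies are told in electronic energy and a barrier is measured from the reactant at its lowest located minimum, save where something else is named.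

We take the shifts one at a time, and we begin with the two B3LYP entries that carry no dispersion term. With B3LYP-D3(BJ)/def2-SVP as the reference, B3LYP/6-31G(d)//B3LYP-D3(BJ)/def2-SVP gives a barrier, counted from the reactant at its lowest located minimum, that is 1.4 kcal/mol higher, in electronic energy in the gas phase. Beneath that line we write the second of them: with B3LYP-D3(BJ)/def2-SVP as the reference, B3LYP/def2-SVP//B3LYP-D3(BJ)/def2-SVP gives a barrier, counted from the reactant at its lowest located minimum, that is 2.7 kcal/mol higher, in electronic energy in the gas phase. Our next entry brings in another name, and with B3LYP-D3(BJ)/def2-SVP as the reference, PBE0-D3(BJ)/def2-SVP//B3LYP-D3(BJ)/def2-SVP moves the barrier, counted from the reactant at its lowest located minimum, by no more than 0.3 kcal/mol, in electronic energy in the gas phase: the two values count as about the same. Now we turn to the pair of range-separated entries. With B3LYP-D3(BJ)/def2-SVP as the reference, ωB97X-D/6-311+G(d,p)//B3LYP-D3(BJ)/def2-SVP gives a barrier, counted from the reactant at its lowest located minimum, that is 1.1 kcal/mol lower, in electronic energy in the gas phase. To finish the pair, from B3LYP-D3(BJ)/def2-SVP to ωB97X-D/def2-SVP//B3LYP-D3(BJ)/def2-SVP the barrier, counted from the reactant at its lowest located minimum, moves by 0.0 kcal/mol: the two values count as about the same; both barriers are in electronic energy in the gas phase.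

With the shifts on the board, we can write the heights themselves in that order: keeping the structures of the saddle point and of the minima on both sides as B3LYP-D3(BJ)/def2-SVP gave them, the barrier in electronic energy above the reactant at its lowest located minimum in the gas phase is 25.4 kcal/mol at B3LYP-D3(BJ)/def2-SVP, 26.8 kcal/mol at B3LYP/6-31G(d), 28.1 kcal/mol at B3LYP/def2-SVP, 25.1 kcal/mol at PBE0-D3(BJ)/def2-SVP, 24.3 kcal/mol at ωB97X-D/6-311+G(d,p) and 25.4 kcal/mol at ωB97X-D/def2-SVP.

Now we look at the far end of the path, where H6 has arrived on C10. For the whole step, the calculation gives a reaction energy that comes to -21.4 kcal/mol between the reactant and the product, each at its lowest located minimum, in electronic energy at B3LYP-D3(BJ)/def2-SVP in the gas phase. Next on the board comes a reaction energy that comes to -22.1 kcal/mol between the reactant and the product, each at its lowest located minimum, in electronic energy at B3LYP/6-31G(d)//B3LYP-D3(BJ)/def2-SVP in the gas phase. Beneath it we write a reaction energy that comes to -19.7 kcal/mol between the reactant and the product, each at its lowest located minimum, in electronic energy at B3LYP/def2-SVP//B3LYP-D3(BJ)/def2-SVP in the gas phase. The entry after that is a reaction energy that comes to -19.9 kcal/mol between the reactant and the product, each at its lowest located minimum, in electronic energy at PBE0-D3(BJ)/def2-SVP//B3LYP-D3(BJ)/def2-SVP in the gas phase. Then we have a reaction energy that comes to -28.0 kcal/mol between the reactant and the product, each at its lowest located minimum, in electronic energy at ωB97X-D/6-311+G(d,p)//B3LYP-D3(BJ)/def2-SVP in the gas phase. Our final line holds a reaction energy that comes to -24.9 kcal/mol between the reactant and the product, each at its lowest located minimum, in electronic energy at ωB97X-D/def2-SVP//B3LYP-D3(BJ)/def2-SVP in the gas phase.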